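Take the bonds that have to be made and broken in `CCC[C:2](=[CH2:6])[C:1](C(=O)OC)=[N+:5]=[N-:3]>>CCC[C:2]1=[C:1](C(=O)OC)[N:5]=[N:3][CH2:6]1`. One bond forms: C6-N3, which joins the methylene end to the terminal nitrogen. Reading the two sides, C2-C1 rises to a double bond, and C6-C2 and C1-N5 each drop to a single bond. No bond is lost outright, since C6 stays attached to C2. The ester group stays on C1 and the propyl chain on C2. The five atoms C1, C2, C6, N3 and N5 make up the ring of the product. As drawn, from left to right, this step is a 1,5-electrocyclisation of a vinyldiazo compound to a 3H-pyrazole.

A drawing says nothing about energy, so what has to be known? How high is the saddle point between these two structures? What separates the two sides? And does either number change when the level changes? The saddle point and the minima on both sides were optimised at B3LYP-D3(BJ)/def2-SVP, and each other level here is a single point on those structures.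

The level is B3LYP-D3(BJ)/def2-SVP in the gas phase and the energies are given in electronic energy, unless something else is named; a barrier is counted from the reactant at its lowest located minimum. The climb from the open chain to the saddle point comes out as a barrier of 26.3 kcal/mol in electronic energy above the reactant at its lowest located minimum at B3LYP-D3(BJ)/def2-SVP in the gas phase. Can one such number be trusted alone? A first single point brings a barrier of 26.1 kcal/mol in electronic energy above the reactant at its lowest located minimum at PBE0-D3(BJ)/def2-TZVP//B3LYP-D3(BJ)/def2-SVP in the gas phase. A second single point brings a barrier of 28.4 kcal/mol in electronic energy above the reactant at its lowest located minimum at ωB97X-D/def2-TZVP//B3LYP-D3(BJ)/def2-SVP in the gas phase.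

Now the two ends of the step, the open chain and the ring. The calculation has a reaction energy of -4.4 kcal/mol in electronic energy between the separate, relaxed molecules of the two sides at B3LYP-D3(BJ)/def2-SVP in the gas phase. The first single point brings a reaction energy of -9.5 kcal/mol in electronic energy between the separate, relaxed molecules of the two sides at PBE0-D3(BJ)/def2-TZVP//B3LYP-D3(BJ)/def2-SVP in the gas phase. The second brings a reaction energy of -9.9 kcal/mol in electronic energy between the separate, relaxed molecules of the two sides at ωB97X-D/def2-TZVP//B3LYP-D3(BJ)/def2-SVP in the gas phase.

How large is each shift of the barrier, and in which direction? In electronic energy in the gas phase, the change from B3LYP-D3(BJ)/def2-SVP to PBE0-D3(BJ)/def2-TZVP//B3LYP-D3(BJ)/def2-SVP moves the barrier, counted from the reactant at its lowest located minimum, by 0.3 kcal/mol, which counts as about the same. Turning to the second single point, in electronic energy in the gas phase, the change from B3LYP-D3(BJ)/def2-SVP to ωB97X-D/def2-TZVP//B3LYP-D3(BJ)/def2-SVP raises the barrier, counted from the reactant at its lowest located minimum, by 2.0 kcal/mol.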